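`C[CH:3]=[CH2:1].C[CH2:2][OH:5]`

Notes to self on the transfer hydrogenation step. The bonds change inside a ring of six atoms at the saddle point: C3, C1, H5, O5, C2, H2, and back to C3. The two molecules going in are `C[CH:3]=[CH2:1]` and `C[CH2:2][OH:5]`; coming out are `C[CH2:3][CH3:1]` and `C[CH:2]=[O:5]`.

Reading the drawn structures: H2 sits on C2 of the alcohol, and H5 sits on O5. Both hydrogens end up on the alkene carbons. C3-H2 forms and C1-H5 forms. On the other side, C2-H2 breaks and H5-O5 breaks. Inside the alcohol skeleton, C2-O5 rises to a double bond. Inside the alkene, C3-C1 drops to a single bond. That makes six bonds that change, one for each edge of the ring, and two hydrogens handed over in the same step.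

Convention for these notes: unless something else is named, an energy here is an electronic energy at B3LYP-D3(BJ)/def2-SVP in the gas phase, and a barrier is counted from the separated molecules. The saddle point and the minima on both sides were optimised at that level; each other level below is a single point on those geometries.

Questions to keep open while reading on. How high is the barrier at the geometry's own level? How far does the number move when the level changes, and which way? Does the reaction energy move as well?

Starting point: the calculation gives a barrier in electronic energy above the separated molecules at B3LYP-D3(BJ)/def2-SVP in the gas phase that comes to 26.8 kcal/mol. For the two sides it gives a reaction energy in electronic energy between the separate, relaxed molecules of the two sides at B3LYP-D3(BJ)/def2-SVP in the gas phase that comes to -17.0 kcal/mol.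

Next level, by name the closest relative of the starting one. Here the calculation gives a barrier in electronic energy above the separated molecules at B3LYP/def2-SVP//B3LYP-D3(BJ)/def2-SVP in the gas phase that comes to 31.6 kcal/mol. As for the shift, set against B3LYP-D3(BJ)/def2-SVP, B3LYP/def2-SVP//B3LYP-D3(BJ)/def2-SVP raises the barrier, counted from the separated molecules, by 4.7 kcal/mol, both in electronic energy in the gas phase. The two sides are separated by a reaction energy in electronic energy between the separate, relaxed molecules of the two sides at B3LYP/def2-SVP//B3LYP-D3(BJ)/def2-SVP in the gas phase that comes to -17.0 kcal/mol.

Then the two levels that carry another basis set. One of them yields a barrier in electronic energy above the separated molecules at M06-2X/def2-TZVP//B3LYP-D3(BJ)/def2-SVP in the gas phase that comes to 36.6 kcal/mol. As for the shift, set against B3LYP-D3(BJ)/def2-SVP, M06-2X/def2-TZVP//B3LYP-D3(BJ)/def2-SVP raises the barrier, counted from the separated molecules, by 9.8 kcal/mol, both in electronic energy in the gas phase. For the two sides the calculation gives a reaction energy in electronic energy between the separate, relaxed molecules of the two sides at M06-2X/def2-TZVP//B3LYP-D3(BJ)/def2-SVP in the gas phase that comes to -13.1 kcal/mol.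

The remaining level yields a barrier in electronic energy above the separated molecules at ωB97M-V/def2-TZVP//B3LYP-D3(BJ)/def2-SVP in the gas phase that comes to 36.5 kcal/mol. For the two sides it gives a reaction energy in electronic energy between the separate, relaxed molecules of the two sides at ωB97M-V/def2-TZVP//B3LYP-D3(BJ)/def2-SVP in the gas phase that comes to -14.8 kcal/mol. As for the shift, set against B3LYP-D3(BJ)/def2-SVP, ωB97M-V/def2-TZVP//B3LYP-D3(BJ)/def2-SVP raises the barrier, counted from the separated molecules, by 9.7 kcal/mol, both in electronic energy in the gas phase.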